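Let us begin with what the forecaster could see, and what not. It had the two drawn structures, the list of bonds that change, and the method. It had no number from the calculation. You are in the same position for a moment, so look at the reactant `C/[C:5](N)=[C:8](\O)[CH:4]=[O:3]` with me. C5 carries a methyl group and an amino group. C8 carries a hydroxyl group and is joined to the aldehyde carbon C4, which is doubly bonded to O3. Now look at the product `C[C:5]1(N)[CH:4]2[O:3][C:8]21O`. What has to happen? C5-C4 forms and C8-O3 forms. C8-C5 drops to a single bond, and C4-O3 drops to a single bond as well. C4 and C8 were joined from the start, so the product holds two three-membered rings that share the bond between these two atoms, one ring of carbons alone and one with the oxygen in it. The four reacting atoms make up a ring of four at the transition state.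

How did the forecaster reason from there? The forecaster argued that a flat, conjugated chain would have to be given up for a very cramped bicyclic frame. It reasoned that both effects should push the step steeply up in energy. The forecaster thought the amino and hydroxyl groups would polarize the double bond and help only slightly. The forecaster held that the nuclei would have to travel a long way before the new bonds could pay anything back. For such a climb, it expected a transition state that would look like the product. It expected both new bonds to be fairly short there, and it expected a barrier standing only somewhat above the reaction energy. The forecaster guessed that the carbon-carbon contact would be the longer of the two, since it judged C5 to be the softer, more delocalized end.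

Now to the calculation, geometry before energy. Where do the two new contacts stand at the saddle point? The calculation gives C5-C4 at 1.82 Å and C8-O3 at 2.00 Å at the transition state. So the guess that the carbon-carbon contact would be the longer of the two does not hold. For scale, the finished product has C5-C4 at 1.54 Å at the product end of the path and C8-O3 at 1.44 Å. The saddle point is identified by a single imaginary frequency of 576i cm-1, and of the stretching of the two forming bonds in the imaginary mode, C5-C4 makes up 79%.

How far has the bonding itself come? A word on definitions: bond orders are Wiberg bond orders in the IAO basis and charges are IAO charges, at B3LYP-D3(BJ)/def2-SVP. By that measure the calculation finds that the bond order of C8-O3 at the transition state, 0.43, is smaller than that of C5-C4, 0.61. In terms of progress, C5-C4 has made 67% of its change in bond order at the transition state, while C8-O3 has made 43% of its change in bond order. As an average over the pair, the two forming bonds have made 55% of their change in bond order on average. The old double bonds can be read in the same way: the calculation gives a C8-C5 bond order of 1.04 and a C4-O3 bond order of 1.16. And the charges? On C8 the calculation gives 0.01 e on C8 at the reactant end of the path and 0.31 e on C8 at the transition state.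

Then the energies. The convention comes once, before anything else: barriers are counted from the minimum at the reactant end of the path; unless something else is named they are given in electronic energy, in the gas phase, at ωB97M-V/def2-TZVP//B3LYP-D3(BJ)/def2-SVP. How high is the climb? The calculation gives a barrier of 92.1 kcal/mol in electronic energy above the minimum at the reactant end of the path at ωB97M-V/def2-TZVP//B3LYP-D3(BJ)/def2-SVP in the gas phase. For the whole step it gives a reaction energy of 63.1 kcal/mol in electronic energy between the minima at the two ends of the path at ωB97M-V/def2-TZVP//B3LYP-D3(BJ)/def2-SVP in the gas phase.

That leaves the verdicts, item by item. On the carbon-carbon contact, the blind forecast of 1.85 Å for C5-C4 at the transition state came out 0.03 Å too long, which counts as a hit. On the carbon-oxygen contact, the forecast of 1.75 Å for C8-O3 came out 0.25 Å too short. On the place of the saddle point along the path, the blind forecast that the transition state would be late does not hold: this is a central transition state. And on the energy, the blind forecast of 68.0 kcal/mol for the barrier in electronic energy above the minimum at the reactant end of the path at ωB97M-V/def2-TZVP//B3LYP-D3(BJ)/def2-SVP in the gas phase came out 24.1 kcal/mol too low.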